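On seeing `CC(=O)c1cccc([C:1]#[N+:2][S-:3])c1.Br[C:4]#[CH:7]>>CC(=O)c1cccc(-[c:1]2[n:2][s:3][cH:7][c:4]2Br)c1`, the forecaster judged that the left-hand molecule would be a reactive dipole. As drawn, from left to right, this step is a 1,3-dipolar cycloaddition of a nitrile sulfide to an alkyne. Partner A is `CC(=O)c1cccc([C:1]#[N+:2][S-:3])c1`, which bears C1, N2 and S3, and partner B is `[CH:7]#[C:4]Br`, which bears C4 and C7.

In partner A the chain runs from C1, which carries a benzene ring with an acetyl group on it, through N2 to S3 at the end. In partner B a triple bond joins C4, which carries the bromine, to C7, which carries the hydrogen. Two bonds form, C1-C4 and S3-C7. So the carbon end of partner A is tied to the bromine-bearing carbon, and the sulfur end is tied to the hydrogen-bearing carbon. The product carries a five-membered ring with one nitrogen and one sulfur in it, with the bromine still on the ring and the acetyl-bearing benzene ring attached next to it. The acetyl group plays no drawn part: it stands on the benzene ring on both sides of the arrow.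

The forecaster thought that a triple bond would be an acceptable partner for that dipole, but it expected the triple bond to fall short of ideal. The forecaster reasoned that the reactive dipole should ease the climb and that the triple bond should hold it up. The forecaster argued that the dipole carbon would dominate the orbitals (a mistake for the HOMO, which in a nitrile sulfide is largest on sulfur) and that C1-C4 would be the tighter contact. The forecaster reasoned that S3-C7 would stay the longer contact on account of the size of sulfur. It reasoned that a linear dipole and a linear alkyne would distort only a little at that stage and that the new bonds would still be well extended. The forecaster concluded that the transition state should be early.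

Now the calculation. The path runs in one stage, through a saddle point with a single imaginary frequency of 373i cm-1. How far apart do the reacting ends stay there? Take the carbon-carbon contact: the structures show C1-C4 at 1.45 Å at the product end of the path and C1-C4 at 2.41 Å at the transition state. The forecast of 2.25 Å for C1-C4 is 0.16 Å shorter than the calculated value. The sulfur side gives S3-C7 at 1.72 Å at the product end of the path and S3-C7 at 2.67 Å at the transition state. On that contact, the forecast of 2.45 Å for S3-C7 is 0.22 Å shorter than the calculated value. Turning to the vibration at the saddle point, of the stretching of the two forming bonds in the imaginary mode, C1-C4 makes up 79%, and of the stretching of the two forming bonds in the imaginary mode, S3-C7 makes up 21%.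

How far have the bonds come in terms of electrons? The bond orders are of Wiberg's kind, in the IAO basis and the charges are IAO charges, at B3LYP-D3(BJ)/def2-SVP. The optimised saddle point carries C1-C4 with a bond order of 0.20 at the transition state and S3-C7 with a bond order of 0.25. The two multiple bonds already present in the partners come in with C1-N2 with a bond order of 2.19 and C4-C7 with a bond order of 2.59. C1-C4 has covered 17% of the way to its product bond order, and S3-C7 has covered 20% of the way to its product bond order. The two forming bonds have made 18% of their change in bond order on average, with a synchronicity of 0.90 at the transition state. At the transition state, S3-C7 and C1-C4 are about equally far along. The blind forecast that the transition state would be early holds: this is an early transition state.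

Charge moves between the two molecules on the way up: partner A has given up 0.10 e of charge at the transition state, and partner B has taken up 0.10 e of charge at the transition state. The end atom of the chain starts with a charge of -0.10 e on S3 at the reactant end of the path, and the saddle point has a charge of 0.06 e on S3 at the transition state. The orbitals of the two partners can be set side by side. Partner A brings the HOMO of partner A at -5.9 eV at B3LYP-D3(BJ)/def2-SVP and the LUMO of partner A at -2.4 eV at B3LYP-D3(BJ)/def2-SVP. Partner B brings the HOMO of partner B at -7.4 eV at B3LYP-D3(BJ)/def2-SVP and the LUMO of partner B at 0.0 eV at B3LYP-D3(BJ)/def2-SVP. Across the pair, the gap from the HOMO of partner A to the LUMO of partner B at B3LYP-D3(BJ)/def2-SVP, 5.9 eV, is larger than the gap from the HOMO of partner B to the LUMO of partner A at B3LYP-D3(BJ)/def2-SVP, 5.0 eV.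

How high is the climb? What follows is enthalpy at ωB97M-V/def2-TZVP on geometries from B3LYP-D3(BJ)/def2-SVP in the gas phase wherever nothing else is named, with each barrier counted from the complex of the two partners. The step as a whole carries a reaction energy of -83.1 kcal/mol in enthalpy between the minima at the two ends of the path at ωB97M-V/def2-TZVP//B3LYP-D3(BJ)/def2-SVP in the gas phase. Keeping the structures of the saddle point and of the minima on both sides as B3LYP-D3(BJ)/def2-SVP gave them, the barrier in enthalpy above the complex of the two partners in the gas phase is 14.4 kcal/mol at B3LYP-D3(BJ)/def2-SVP, 15.9 kcal/mol at B3LYP/6-31G(d), 14.8 kcal/mol at B3LYP-D3(BJ)/def2-TZVP, 18.1 kcal/mol at M06-2X/def2-TZVP and 16.5 kcal/mol at ωB97M-V/def2-TZVP. The blind forecast of 17.0 kcal/mol for the barrier in enthalpy above the complex of the two partners at ωB97M-V/def2-TZVP//B3LYP-D3(BJ)/def2-SVP in the gas phase lies 0.5 kcal/mol over the calculated value and counts as a hit.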